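The reactant end of the path holds two partners, `C/N=[N+](\C)[N-]C(=O)C(F)(F)F` and `C/C=C/OC(F)(F)F`, and each still has the bonds it is drawn with. The whole change as drawn, with labels on the reacting atoms, is `C/[N:7]=[N+:3](\C)[N-:9]C(=O)C(F)(F)F.C/[CH:5]=[CH:1]/OC(F)(F)F>>C[N:7]1[N:3](C)[N:9](C(=O)C(F)(F)F)[C@H:5](C)[C@H:1]1OC(F)(F)F`.

As drawn, from left to right, this step is a 1,3-dipolar cycloaddition of an azimine to an alkene.

The azimine holds a chain of three nitrogens, N7, N3 and N9. N7 carries a methyl group and is joined to N3 by a double bond. N3 carries another methyl group and a formal positive charge. N9 carries a formal negative charge and the trifluoroacetyl group. The alkene joins C1 and C5 by a double bond; C1 carries the trifluoromethoxy group and C5 a methyl group.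

Two bonds form, N7-C1 and N9-C5. The drawn product has a ring of five atoms, running N7, N3, N9, C5, C1 and back to N7. Each substituent stays on its atom, and the formal charges on N3 and N9 are gone. C1-C5 drops to a single bond, and N7-N3 drops to a single bond as well. The transition state of this path is endo. Endo and exo go by the alkene's methyl group here, and not by its ether group.

Now the path itself, with two pairs of atoms to look at: N7 and C1, then N9 and C5. Unless something else is named, an energy here is an electronic energy at B3LYP-D3(BJ)/def2-SVP in the gas phase, and a barrier is counted from the complex of the two partners. Bond orders are Wiberg bond orders in the IAO basis. At 25% of the stretch of the path in which the bonds change the electronic energy at B3LYP-D3(BJ)/def2-SVP in the gas phase is 15.0 kcal/mol above the complex of the two partners, with N7-C1 at 2.38 Å (bond order 0.15), N9-C5 at 2.40 Å (0.13).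

Where does the transition state lie? The transition state lies at 47% of the stretch of the path in which the bonds change. Judged by how far the bond changes have come, the transition state is early.

How high is that saddle point? The calculation gives a barrier in electronic energy above the complex of the two partners at B3LYP-D3(BJ)/def2-SVP in the gas phase that comes to 17.9 kcal/mol. Beside it stands a barrier in electronic energy above the complex of the two partners at ωB97M-V/def2-TZVP//B3LYP-D3(BJ)/def2-SVP in the gas phase that comes to 22.9 kcal/mol.

Which of the two new bonds has come further at the saddle point? At the transition state, N7-C1 and N9-C5 are about equally far along.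

Do N7-C1 and N9-C5 change together along the path, or one after the other? Along the path N7-C1 and N9-C5 change together. The path runs in one stage.

At which place in the stretch does each new bond reach its midpoint? N7-C1 is half changed at 58% of the stretch of the path in which the bonds change, and N9-C5 is half changed at 59% of that stretch.

The atoms to look at once more are N7 and C1, then N9 and C5. At 74% of the stretch of the path in which the bonds change the electronic energy at B3LYP-D3(BJ)/def2-SVP in the gas phase is 7.2 kcal/mol above the complex of the two partners, with N7-C1 at 1.81 Å (bond order 0.73), N9-C5 at 1.87 Å (0.66).

At 74% of that stretch the path is not yet at its end: the energy there lies 38.9 kcal/mol above the minimum at the product end of the path. The step as a whole has a reaction energy of -31.7 kcal/mol in electronic energy between the minima at the two ends of the path at B3LYP-D3(BJ)/def2-SVP in the gas phase.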